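On seeing `C[C@H:7]([C:3](=O)O)/[C:4](N)=[N:6]/N` and `C/[CH:7]=[C:4](/N)[N:6](N)[C:3](=O)O` side by side, the forecaster thought of a shift of the carboxyl carbon C3 across the three-atom unit C7, C4, N6. The drawn structures say as much as this: C3 is bonded to C7 in the reactant and to N6 in the product. C7-C3 breaks and C3-N6 forms in the same step. C4 lies between the two termini and carries an amino group, and N6 carries a further amino nitrogen. The labelled reaction is `C[C@H:7]([C:3](=O)O)/[C:4](N)=[N:6]/N>>C/[CH:7]=[C:4](/N)[N:6](N)[C:3](=O)O`, and the reacting atoms form a ring of four atoms at the transition state.

The forecaster reasoned that a migrating carbon bound to both termini through so tight a ring should be costly to reach. It reasoned further that the orbital phases would be unfavourable on the path open to such a shift. Some relief was expected from the nature of C3: the forecaster argued that a carbon bearing two oxygens could take up electron density from N6 while its bond to C7 loosened, so that the shift would take on the character of an acyl transfer to nitrogen. The forecaster thought that the two amino groups would help both changing bonds, but it judged that the cost of the four-centre arrangement would remain. The barrier was therefore expected to be high.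

For the geometry, the forecaster pictured both partial bonds as long at the saddle point. It expected the carbon-carbon distance to be the longer of the two, reasoning that the breaking bond joins two carbons while the forming one joins carbon to nitrogen. As to position along the path, the forecaster concluded that the transition state would be central.

The geometry comes before the energy. The bond that is to break starts from a plain value, the optimised structure having C7-C3 at 1.55 Å at the reactant end of the path. At the saddle point the same contact appears as C7-C3 at 2.08 Å at the transition state. The forecast of 2.15 Å for C7-C3 was 0.07 Å too long, which counts as a hit. The other contact of the migrating carbon is the one to nitrogen, for which the calculation finds C3-N6 at 1.56 Å; its end value is C3-N6 at 1.40 Å at the product end of the path. On this second distance, the blind forecast of 2.05 Å for C3-N6 at the transition state was 0.49 Å too long.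

Lengths alone do not tell how far each bond has changed, and for that a convention is needed: by bond order is meant the Wiberg bond order in the IAO basis, by charge the IAO charge, at B3LYP-D3(BJ)/def2-SVP. The saddle point carries a bond order of 0.75 for C3-N6 at the transition state and a bond order of 0.43 for C7-C3. Set against the end points of the path, C3-N6 stands at 70% of its change in bond order, whereas C7-C3 stands at 54% of its change in bond order. In the sequence of the two, at the transition state, C7-C3 is less advanced than C3-N6. The bonds of the three-atom unit are described by a bond order of 1.10 for C7-C4 at the transition state and a bond order of 1.32 for C4-N6. The combined measure of progress is that on average the two forming and breaking bonds stand at 62% of their change in bond order. Regarding the place of the saddle point on the path, the blind forecast that the transition state would be central does not hold: this is a late transition state.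

What remains is the height of the climb. For the energies, the level is M06-2X/def2-TZVP//B3LYP-D3(BJ)/def2-SVP in the gas phase and the energies are given in electronic energy, unless something else is named; a barrier is counted from the minimum at the reactant end of the path. The two minima are separated by a reaction energy of 9.6 kcal/mol in electronic energy between the minima at the two ends of the path at M06-2X/def2-TZVP//B3LYP-D3(BJ)/def2-SVP in the gas phase. The step from `C[C@H](C(=O)O)/C(N)=N/N` has a barrier in electronic energy above the minimum at the reactant end of the path at M06-2X/def2-TZVP//B3LYP-D3(BJ)/def2-SVP in the gas phase that comes to 57.9 kcal/mol. The blind forecast of 55.0 kcal/mol for the barrier in electronic energy above the minimum at the reactant end of the path at M06-2X/def2-TZVP//B3LYP-D3(BJ)/def2-SVP in the gas phase was 2.9 kcal/mol too low.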